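I start at `CC[C:8]1=[CH:5][CH:1]=[CH:3][C@H:9]1[Si:2](C)(C)C`. Si2-C9 has to break, whichever way this goes. A new bond from Si2 has to form, and I see two candidates. The ring is a five-membered carbon ring. C9 holds the trimethylsilyl group and one hydrogen, and its two ring neighbours are C3 and C8. C8 carries the ethyl group. C3 carries a hydrogen. The double bonds are drawn at C5-C8 and C1-C3.

I write out the first branch. Path 1 is drawn as `CC[C:8]1=[CH:5][CH:1]=[CH:3][C@H:9]1[Si:2](C)(C)C>>CC[C:8]1=[CH:9][C@H:3]([Si:2](C)(C)C)[CH:1]=[CH:5]1`. Si2-C3 forms there. C9-C8 rises to a double bond. C1-C5 rises to a double bond. C3-C1 drops to a single bond. C5-C8 drops to a single bond. I read the product: C3 now holds silicon and its hydrogen, and the ethyl group stays on C8.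

Now the second branch. Path 2 is drawn as `CC[C:8]1=[CH:5][CH:1]=[CH:3][C@@H:9]1[Si:2](C)(C)C>>CC[C@@:8]1([Si:2](C)(C)C)[CH:5]=[CH:1][CH:3]=[CH:9]1`. Si2-C8 forms there. C9-C3 rises to a double bond. C5-C1 rises to a double bond. C8-C5 drops to a single bond. C1-C3 drops to a single bond. I read this product too: C8 holds the ethyl group and silicon, and it has no hydrogen. The reactants drawn for the two paths are mirror images, but either enantiomer can take either path.

No ring bond breaks on either path. So the fork comes down to one choice: which neighbour of C9 receives silicon, C3 or C8? I write down what I have to settle. How far has each new bond come at its transition state? How do the two silicon distances stand there? How high is each barrier? Can the two barriers be told apart?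

I need a measure of bond change. Bond orders are Wiberg bond orders in the IAO basis, at B3LYP-D3(BJ)/def2-SVP.

Path 1 comes up now. Silicon travels from C9 to C3. For its two contacts, Si2-C3 at the transition state of path 1, 2.18 Å, and Si2-C9, 2.20 Å, are about the same. Si2-C3 has covered 50% of the way to its product bond order at the transition state of path 1.

Path 2 is next. Silicon travels from C9 to C8, the carbon with the ethyl group. Si2-C8 at the transition state of path 2, 2.25 Å, is longer than Si2-C9, 2.18 Å. Si2-C8 has covered 46% of the way to its product bond order at the transition state of path 2.

I have both saddle points, so I turn to their heights. The level is ωB97M-V/def2-TZVP//B3LYP-D3(BJ)/def2-SVP in the gas phase and the energies are given in electronic energy, unless something else is named; a barrier is counted from the reactant at its lowest located minimum. The barrier in electronic energy above the reactant at its lowest located minimum at ωB97M-V/def2-TZVP//B3LYP-D3(BJ)/def2-SVP in the gas phase on path 2, 15.0 kcal/mol, and that on path 1, 14.4 kcal/mol, are about the same. I put the two side by side: the barrier in electronic energy above the reactant at its lowest located minimum at ωB97M-V/def2-TZVP//B3LYP-D3(BJ)/def2-SVP in the gas phase of path 1 and that of path 2 lie 0.6 kcal/mol apart, which counts as about the same. On the choice between C3 and C8, path 1 and path 2 lie too close to name a winner. I commit to that and move on.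

What can still be told about the two saddle points? I ask where each one sits along its path. The transition state is central in both paths. Next I ask whether the bond being lost and the bond being made keep pace on each path. Si2-C9 and Si2-C3 are about equally far along at the transition state of path 1, and at the transition state of path 2, Si2-C9 and Si2-C8 are about equally far along. What about the bond that both paths have to break? The two paths are about the same in the Si2-C9 distance and the share of its change in bond order that Si2-C9 has made, all at the transition state.

That leaves the end points, where the two drawn products part ways. One has silicon on a ring carbon with a hydrogen. The other has silicon on the ring carbon with the ethyl group. How do the two sides of each reaction balance? The reaction energy in electronic energy between the separate, relaxed molecules of the two sides at ωB97M-V/def2-TZVP//B3LYP-D3(BJ)/def2-SVP in the gas phase on path 2, 2.9 kcal/mol, is higher than that on path 1, -0.1 kcal/mol.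

I take one more look at the two barriers, this time with the energies of the geometry calculations. The barrier in electronic energy above the reactant at its lowest located minimum at B3LYP-D3(BJ)/def2-SVP in the gas phase on path 2, 16.5 kcal/mol, and that on path 1, 15.7 kcal/mol, are about the same.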